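What happens at the reacting atoms of this step, and what does each reacting carbon carry into it?

Start from the groups as drawn in `Clc1ccc([CH:8]=[N+:3]=[N-:1])cc1.FC(F)(F)[C:6]#[CH:9]>>FC(F)(F)[C:6]1=[CH:9][C@H:8](c2ccc(Cl)cc2)[N:3]=[N:1]1`. On the left, C8 bears one hydrogen and a benzene ring with a chlorine atom para to C8, and a double bond joins C8 to N3. On the right, C6 bears the trifluoromethyl group, C9 bears one hydrogen, and a triple bond joins these two carbons.

The step drawn here, read from left to right, is a 1,3-dipolar cycloaddition of a diazo compound to an alkyne.

The left-hand molecule is neutral overall and ends in a chain of three atoms, C8, N3 and N1. N3 has a formal positive charge, the terminal N1 has a formal negative charge, and a double bond links them. The right-hand molecule is a terminal alkyne with C9 as its end carbon. The product side holds one neutral molecule, built on a five-membered ring of C6, C9, C8, N3 and N1.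

Two bonds form, C8-C9 and N1-C6, and no bond between two atoms is gone. Both formal charges have disappeared. C8-N3 drops to a single bond. C9-C6 was triple on the left and is a double bond in the ring. The new connections put the carbon with the trifluoromethyl group next to N1 and the carbon with the aryl group next to C9. In the product, C8 has four different partners: hydrogen, the aryl ring, N3 and C9. It is drawn as a stereocentre with one configuration.

Both levels are run on one set of geometries, from B3LYP-D3(BJ)/def2-SVP; each reaction energy is taken between the separate, relaxed molecules of the two sides; all energies are electronic energies in the gas phase. This step's reaction energy is -52.7 kcal/mol at B3LYP-D3(BJ)/def2-SVP and -56.9 kcal/mol at ωB97M-V/def2-TZVP; that is a shift of -4.2 kcal/mol. Within the class, over 479 counted steps, the median shift is -2.4 kcal/mol and eight of ten fall between -4.2 kcal/mol and -0.6 kcal/mol; this step, one of those counted, lies at the lower end of that span. As to a further step of the class, the reaction energy at ωB97M-V/def2-TZVP is estimated as the one at B3LYP-D3(BJ)/def2-SVP less 2.4 kcal/mol, allowing 1.8 kcal/mol (how far the span above reaches from its median); the margin tells how well the one level can stand in for the other in this class, not how accurate either is. This step by the rule: -52.7 kcal/mol less 2.4 kcal/mol comes to -55.1 kcal/mol; the value computed at ωB97M-V/def2-TZVP is -56.9 kcal/mol; 1.8 kcal/mol apart, inside the margin.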